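Faced with `c1ccc(Sc2c(cc(cc2)/C=C/C(=O)N2CCOCC2)Cl)c(c1)/[CH:5]=[CH:3]/C(=O)N1CCOCC1.[CH:6]1C[CH:8]=[CH:9][CH:2]=1>>C1COCCN1C(/C=C/c1cc(Cl)c(cc1)Sc1ccccc1[C@H:5]1[C@@H:8]2[CH:9]=[CH:2][C@@H:6](C2)[C@@H:3]1C(N1CCOCC1)=O)=O`, the forecaster thought that the cyclopentadiene should add across the alkene of the amide arm in one kinetic step.

The reaction is a Diels-Alder reaction.

In the reactants, C5 and C3 make up that alkene, with the aryl ring on C5 and the morpholine amide on C3, while C8 and C6 are the outer carbons of the diene. In the product C5 is bonded to C8 and C3 to C6, C9-C2 becomes a double bond while C5-C3, C8-C9 and C2-C6 become single bonds, and the second alkene of the substrate is untouched.

The forecaster judged the morpholine amide a weak acceptor, because nitrogen donation into the carbonyl would compete with conjugation to the alkene. It reasoned that the aryl group on C5 would have to give up some of its stabilisation on reaching the transition state. The forecaster thought the cyclopentadiene very reactive and pre-organised, but it reasoned that an alkene carrying both an amide and an aryl group should still resist. The forecaster expected the count from the bound partners to push the barrier up further, since part of their attraction would be lost in the reacting geometry.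

On the shape of the transition state, the forecaster reasoned that the carbonyl would polarise the alkene and make C5 the electrophilic carbon. That should favour earlier bond formation at C5-C8. The forecaster argued that the aryl group would work against this, since it would hinder C5 and could stabilise developing character there if C3-C6 formed first. It assumed that the weak acceptor would supply little polar drive. The forecaster concluded that the transition state should be only mildly asynchronous, with C5-C8 slightly shorter than C3-C6.

The neural network potential OrbMol v2 gave the geometries and energies. The potential approximates ωB97M-V with def2-TZVPD. A small network trained on like steps at the potential's target DFT level corrected both geometries and energies.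

Gas-phase electronic energy is meant, counted from the partners' complex.

For the climb itself, the calculation arrives at a 20.5 kcal/mol barrier; the blind guess of 24.0 kcal/mol for the barrier turned out 3.5 kcal/mol too high. The overall step comes with an energy change of -21.5 kcal/mol between the path's two minima. A single conformer and arrangement of the partners was followed, and a lower one is not ruled out.

Now the bonds. GFN2-xTB provided the Wiberg bond orders and the charges.

The two new bonds at the transition state show a C5-C8 bond order of 0.34 at the saddle point and a C3-C6 bond order of 0.28. The old alkene bond of the amide arm stands at a C5-C3 bond order of 1.44. Around the diene the computation yields a C8-C9 bond order of 1.45, a C9-C2 bond order of 1.39 and a C2-C6 bond order of 1.48.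

In the product the new bonds have C5-C8 at 1.57 Å at the end of the path and a C3-C6 distance of 1.57 Å at the path's product end. At the transition state the optimised structure shows C5-C8 at 2.14 Å in the transition structure; the guess of 2.18 Å for C5-C8 came out 0.04 Å too long. The other new bond comes in with a C3-C6 length of 2.29 Å in the transition structure: the forecast of 2.27 Å for C3-C6 came out 0.02 Å too short. The carbonyl group on the alkene lies under the diene (endo), and the other approach is not told here.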